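A: Which bonds change in this step, and what sits around the atoms that react?

B: Start from the drawing: `CC[C:7]#[N+:8][CH-:5][C:10](C)=[C:6](C)[CH3:9]>>CC/[CH:7]=[N:8]/[CH:5]=[C:10](/C)[C:6](C)=[CH2:9]`. An ethyl group sits on C7, the carbon bound to the positively charged N8. On the other side of N8 stands C5, a carbon with one hydrogen and the negative charge. C5 is bonded to C10, which bears a methyl group and a double bond to C6. C6 bears a methyl group of its own and also the methyl carbon C9, which holds H9. As drawn, from left to right, this step is a [1,6] shift of hydrogen from a methyl group, cis to the dipole on the far carbon of the vinyl group, to the nitrile carbon of a C-vinyl nitrile ylide, giving a 2-azatriene. The bond H9-C9 breaks and the bond H9-C7 forms. In the product, C7 bears the former H9 beside the ethyl group and has a double bond to N8. C9 becomes a methylene end: C9-C6 rises to a double bond. C6-C10 drops to a single bond, and C10-C5 rises to a double bond. The product as drawn carries no formal charges, and its chain has three double bonds, one of them to nitrogen.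

The zero of every barrier is the reactant at its lowest located minimum; a solvent model enters by single points alone, on the geometries optimised in the gas phase; one level serves throughout, B3LYP-D3(BJ)/def2-SVP, and the energies are electronic. The barrier of this step is 13.3 kcal/mol in a conductor-like polarizable continuum model of acetonitrile, 14.0 kcal/mol in the SMD (solvation model based on density) continuum model of acetonitrile: a change of +0.7 kcal/mol. In the class as counted, 166 steps, the median shift of the barrier is +0.6 kcal/mol; eight of ten lie between +0.5 kcal/mol and +0.8 kcal/mol; this step belongs to those counted and lies within that span. If a further step of this class is in question, to get the barrier in the SMD model of acetonitrile, add 0.6 kcal/mol to the one in the conductor-like model of acetonitrile, plus or minus 0.2 kcal/mol (so far does the span reach from its median); the margin takes up the spread of the shift: how near a continuum model comes to a real solvent is another matter. With this step's own numbers the rule reads 13.3 kcal/mol plus 0.6 kcal/mol, or 13.9 kcal/mol; the calculation in the SMD model of acetonitrile gives 14.0 kcal/mol, and that leaves 0.1 kcal/mol, inside the margin; without the 0.6 kcal/mol of the rule the gap is 0.7 kcal/mol.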